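What does the reaction `COc1ccccc1[C:2]1=[C:9](C)[CH2:3][S@@:5](=O)[O:4][CH2:1]1>>COc1ccccc1[C:2]([C:9](C)=[CH2:3])=[CH2:1].O=[S:5]=[O:4]` do to its labelled atoms, and how high is its barrier?

In the reactant `COc1ccccc1[C:2]1=[C:9](C)[CH2:3][S@@:5](=O)[O:4][CH2:1]1`, C2 bears a phenyl ring with a methoxy group on the ring carbon next to the point of attachment, and C9, its partner in the carbon-carbon double bond, bears a methyl group. Each of these two alkene carbons has a methylene carbon beside it: C1 on C2 and C3 on C9. Neither methylene carbon carries a substituent. C1 is joined to O4 and C3 to S5, and O4 and S5 are joined to each other, so C1, C2, C9, C3, S5 and O4 close a ring of six atoms. The aryl group thus stands on the carbon next to the oxygen-bearing methylene, and the methyl group on the carbon next to the sulfur-bearing methylene. S5 also carries a second oxygen atom, double-bonded and outside the ring, and S5 is a stereocentre as drawn.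

The step drawn here, read from left to right, is a retro-hetero-Diels-Alder loss of sulfur dioxide from a sultine to a diene.

Every bond that changes lies in the ring. Two bonds break, C3-S5 and C1-O4, and the ring opens into two molecules. C3-C9 rises to a double bond, C2-C1 rises to a double bond, and O4-S5 rises to a double bond. C9-C2, the ring's carbon-carbon double bond in the reactant, drops to a single bond. The new molecules are the diene `[CH2:3]=[C:9](C)[C:2](=[CH2:1])c1ccccc1OC`, in which C1 and C3 are now terminal methylene ends, and `O=[S:5]=[O:4]`, in which S5 bears O4 and its other oxygen and no carbon.

On geometries from B3LYP-D3(BJ)/def2-SVP throughout: electronic energies in the gas phase, with barriers from the reactant at its lowest located minimum. The path computed for this step runs through the exo saddle point, though the endo one is lower in energy. At B3LYP/def2-SVP this step's barrier is 21.7 kcal/mol, at B3LYP-D3(BJ)/def2-SVP 21.0 kcal/mol: a move by -0.7 kcal/mol. Among the 105 steps of its class computed alike the median move is -0.6 kcal/mol; between -2.0 kcal/mol and +0.1 kcal/mol lie eight of ten: this step lies inside that span. The barrier at B3LYP/def2-SVP with the class's median added came within 1.4 kcal/mol of the barrier at B3LYP-D3(BJ)/def2-SVP in eight of ten or more of these steps: allow for as much on a next step of the class. For this step too the sum came within the allowance: 21.1 kcal/mol, 0.1 kcal/mol from its barrier at B3LYP-D3(BJ)/def2-SVP; taken as it is, the barrier at B3LYP/def2-SVP misses that at B3LYP-D3(BJ)/def2-SVP by 0.7 kcal/mol; this step is itself among the 105 steps counted.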